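The forecaster could see the two structures and the bonds that change, together with the level, the medium and the question asked, and it could see no number of the calculation. The step as drawn is `F[C:4]([CH:1]=[CH2:7])=[CH2:6].c1coc(C[CH:3]=[O:9])c1>>F[C:4]1=[CH:1][CH2:7][C@H:3](Cc2ccco2)[O:9][CH2:6]1`. As drawn, from left to right, this step is a hetero-Diels-Alder reaction of a diene with a heterodienophile. Partner A is `[CH2:7]=[CH:1][C:4](=[CH2:6])F`, which bears C1, C4, C6 and C7, and partner B is `[O:9]=[CH:3]Cc1ccco1`, which bears C3 and O9. In partner A the fluorine stands on C4, and C6 and C7 are the two ends of the carbon chain. In partner B, C3 is the aldehyde carbon and O9 its oxygen, and a methylene group links C3 to the furan ring. Two bonds form, C7-C3 and C6-O9. C1-C4 rises to a double bond, while C7-C1, C4-C6 and C3-O9 each drop to a single bond. A ring of six atoms closes through C1, C4, C6, O9, C3 and C7, and the fluorine stays on the new ring double bond.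

The forecaster reasoned that the lone pairs of the fluorine on C4 would push electron density onto C6. It reasoned that C6 should then bond to the carbonyl carbon. It reasoned that the drawn pairing of C6 with O9 and of C7 with C3 would raise the barrier. An aldehyde without a Lewis acid was thought to be a poor partner for a neutral diene. The forecaster inferred its figure for the barrier from these two points. The forecaster reasoned that the carbonyl carbon would be the electrophile and that C7 would carry partial nucleophilic character. It expected C7-C3 to be the more advanced of the two forming bonds. It expected O9 to stay largely a spectator, with C6-O9 lagging. The forecaster inferred a length for each forming bond from this picture. The forecaster reasoned that the step would release energy. It assumed that both forming bonds would stand well beyond their final lengths and that the diene would be only partly distorted. It concluded that the transition state would be early.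

Now the height of the step. What follows is electronic energy at ωB97M-V/def2-TZVP on geometries from B3LYP-D3(BJ)/def2-SVP in the gas phase, with each barrier counted from the separated molecules, wherever nothing else is named. One estimate is a barrier that comes to 23.8 kcal/mol in electronic energy above the separated molecules at B3LYP-D3(BJ)/def2-SVP in the gas phase. The reference value is a barrier that comes to 28.9 kcal/mol in electronic energy above the separated molecules at ωB97M-V/def2-TZVP//B3LYP-D3(BJ)/def2-SVP in the gas phase. The blind forecast of 31.0 kcal/mol for the barrier in electronic energy above the separated molecules at ωB97M-V/def2-TZVP//B3LYP-D3(BJ)/def2-SVP in the gas phase turned out 2.1 kcal/mol too high. The step as a whole amounts to a -28.2 kcal/mol reaction energy in electronic energy between the separate, relaxed molecules of the two sides at ωB97M-V/def2-TZVP//B3LYP-D3(BJ)/def2-SVP in the gas phase.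

The geometry comes next. The optimised transition state is exo, and its reacting atoms form a ring of six atoms. In that ring the new carbon-carbon contact shows C7-C3 measuring 2.06 Å at the transition state. The forecast of 2.12 Å for C7-C3 turned out 0.06 Å too long, which counts as a hit. The new carbon-oxygen contact shows C6-O9 measuring 2.02 Å. The forecast of 2.40 Å for C6-O9 turned out 0.38 Å too long. The finished ring has C7-C3 measuring 1.53 Å at the product end of the path and C6-O9 measuring 1.41 Å. The motion across the saddle point carries a single imaginary frequency of 568i cm-1. C7-C3 makes up 59% of the stretching of the two forming bonds in the imaginary mode, and C6-O9 makes up 41% of the stretching of the two forming bonds in the imaginary mode. Along the path the bonds change in one stage.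

What of the electrons? For this question, the bond orders are of Wiberg's kind, in the IAO basis and the charges are IAO charges, at B3LYP-D3(BJ)/def2-SVP. Between the partners, partner A has given up 0.20 e of charge at the transition state, and partner B has taken up 0.20 e of charge at the transition state. The atoms of the carbon-oxygen contact start with -0.35 e on C6 at the reactant end of the path, which becomes -0.17 e on C6 at the transition state, and with -0.37 e on O9 at the reactant end of the path, which becomes -0.43 e on O9 at the transition state. For the carbon-carbon contact the pairs are 0.28 e on C3 at the reactant end of the path with 0.15 e on C3 at the transition state, then -0.27 e on C7 at the reactant end of the path with -0.29 e on C7 at the transition state.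

Reaching the transition state has its price, and the calculation names an electronic distortion energy of partner A of 27.5 kcal/mol at B3LYP-D3(BJ)/def2-SVP in the gas phase. The other molecule comes with an electronic distortion energy of partner B of 15.7 kcal/mol at B3LYP-D3(BJ)/def2-SVP in the gas phase. Against these stands an electronic interaction energy of -19.5 kcal/mol between the two distorted partners at the transition state at B3LYP-D3(BJ)/def2-SVP in the gas phase.

The last question is how far the bonds have come. The forming bonds carry C7-C3 with a bond order of 0.47 at the transition state and C6-O9 with a bond order of 0.37. The carbon chain of partner A has C1-C4 with a bond order of 1.39, C7-C1 with a bond order of 1.42 and C4-C6 with a bond order of 1.42. The carbonyl group has C3-O9 with a bond order of 1.44. C7-C3 has made 47% of its change in bond order, and C6-O9 has made 37% of its change in bond order. On average the two forming bonds stand at 42% of their change in bond order, with a synchronicity of 0.89 at the transition state. The blind forecast that the transition state would be early does not hold: the transition state is central.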